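Question: for the ring closure `[CH:5]#[N+:3][CH2-:7].CN(C)[CH:4]=[CH2:8]>>CN(C)[C@@H:4]1[CH:5]=[N:3][CH2:7][CH2:8]1`, what does a reading of the structures alone lead to for the barrier, the two forming bonds and the position of the transition state, and what does the calculation give?

The forecaster thought on seeing the structures that a three-atom unit made of C5, N3 and C7 would add across the double bond of the other molecule. The drawn product is a five-membered ring. Partner A is `[CH:5]#[N+:3][CH2-:7]`, which bears N3, C5 and C7, and partner B is `[CH2:8]=[CH:4]N(C)C`, which bears C4 and C8. As drawn, C5-C4 forms and C7-C8 forms.

The forecaster reasoned that both molecules would be rich in electrons, so it expected a weak pairing of giver and taker. It reasoned further that C8 and C7 should both be nucleophilic ends (probably mistakenly for C7, since the nucleophilic end of a simple nitrile ylide is usually the nitrile carbon, here C5), while it thought that C5 would have to engage C4, the carbon that bears the dimethylamino group and that it judged the weaker nucleophile of the two alkene carbons. The forecaster concluded that the barrier should stand above that of the same addition to a plain alkene. For the geometry, the forecaster, on the same premise, pictured C7 as the softer and more reactive centre, so it expected C7-C8 to be the shorter contact. It expected C5-C4 to be the longer one, since it thought that the overlap there would be poorer. The forecaster inferred that with both contacts still long the transition state should lie early.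

Now to the optimised saddle point, which has a single imaginary frequency of 400i cm-1. One of the two contacts is found as C5-C4 at 2.69 Å at the transition state. On that distance, the forecast of 2.45 Å for C5-C4 was 0.24 Å too short. The other contact appears as C7-C8 at 2.24 Å. The forecast of 2.20 Å for C7-C8 was 0.04 Å too short, which counts as a hit. At the far end these bonds stand as C5-C4 at 1.53 Å at the product end of the path and C7-C8 at 1.55 Å.

How far have the bonds come at the saddle point? A word on definitions: the charges are IAO charges and the bond orders are of Wiberg's kind, in the IAO basis, at B3LYP-D3(BJ)/def2-SVP. In these terms, C5-C4 has covered 20% of the way to its product bond order at the transition state, and C7-C8 has covered 33% of the way to its product bond order. Over both bonds, the two forming bonds have made 27% of their change in bond order on average. As to where the saddle point lies on the path, the blind forecast that the transition state would be early holds: the transition state is early.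

How does electron density shift between the two molecules? The frontier orbitals say that the gap from the HOMO of partner A to the LUMO of partner B at B3LYP-D3(BJ)/def2-SVP, 6.8 eV, is larger than the gap from the HOMO of partner B to the LUMO of partner A at B3LYP-D3(BJ)/def2-SVP, 4.8 eV. In the charges, partner B has given up 0.07 e of charge at the transition state.

The energies remain, and their convention is this: what follows is electronic energy with zero-point energy at PBE0-D3(BJ)/def2-TZVP on geometries from B3LYP-D3(BJ)/def2-SVP in the gas phase wherever nothing else is named, with each barrier counted from the separated molecules. The ring closure has a reaction energy in electronic energy with zero-point energy between the separate, relaxed molecules of the two sides at PBE0-D3(BJ)/def2-TZVP//B3LYP-D3(BJ)/def2-SVP in the gas phase that comes to -63.6 kcal/mol. The climb to the saddle point comes out as a 7.8 kcal/mol barrier in electronic energy with zero-point energy above the separated molecules at PBE0-D3(BJ)/def2-TZVP//B3LYP-D3(BJ)/def2-SVP in the gas phase. Against that value, the blind forecast of 13.0 kcal/mol for the barrier in electronic energy with zero-point energy above the separated molecules at PBE0-D3(BJ)/def2-TZVP//B3LYP-D3(BJ)/def2-SVP in the gas phase was 5.2 kcal/mol too high.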